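`c1ccc(O[C@@H:5]([CH2:3][CH:7]=[CH2:4])[CH:8]=[CH2:9])cc1>>c1ccc(O/[CH:5]=[CH:8]\[CH2:9][CH2:4][CH:7]=[CH2:3])cc1`

`c1coc([C@@H:5]([CH2:3][CH:7]=[CH2:4])[CH:8]=[CH2:9])c1>>c1coc(/[CH:5]=[CH:8]\[CH2:9][CH2:4][CH:7]=[CH2:3])c1`

One class holds both reactions shown: taken from left to right as drawn, either one is a Cope rearrangement.

The single change between the two reactions is the group on C5: a phenoxy group in the phenoxy member, a 2-furyl group in the 2-furyl member. The phenoxy group is bonded to C5 through its oxygen, and that oxygen carries a benzene ring. The 2-furyl group is bonded to C5 through a ring carbon, the one next to the oxygen of a five-membered ring. On the left-hand side of both reactions stands an open chain of six carbons. It runs C4, C7, C3, C5, C8, C9, with a double bond between C4 and C7 at one end and a double bond between C8 and C9 at the other. On the right-hand side the chain runs C3, C7, C4, C9, C8, C5, with a double bond at each end. C4-C9 forms as a new single bond, and C3-C5 breaks. C3-C7 rises to a double bond, as does C5-C8. C4-C7 drops to a single bond, as does C8-C9. On the left-hand side the group sits on C5, one end of the bond that breaks. On the right-hand side it sits on C5 again, one end of the C5-C8 double bond.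

Lower means more negative or less positive, and a lower member is named only where the two differ by more than 1.0 kcal/mol; in the solvent model no structure is relaxed again: reactants and products stand as optimised in the gas phase; a reaction energy is, for both members, the difference between the reactant and the product, each at its lowest located minimum, left-hand side subtracted from right-hand side; only the medium changes; the reaction energies stay electronic and at B3LYP-D3(BJ)/def2-SVP.

The phenoxy member has a reaction energy of -3.9 kcal/mol in the gas phase, the 2-furyl member one of -6.7 kcal/mol; the difference comes to 2.8 kcal/mol, and the lower value belongs to the 2-furyl member.

Taken in a conductor-like polarizable continuum model of acetonitrile, the reaction energy is -3.3 kcal/mol in the phenoxy member's case and -6.3 kcal/mol in the 2-furyl member's; the 2-furyl member's reaction energy is the lower of the two, by 3.0 kcal/mol.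

Run the 2-furyl member's reaction forwards and the phenoxy member's backwards, on paper: the energy of that exchange is the 2-furyl member's reaction energy less the phenoxy member's.

The phenoxy member's reaction energy shifts by +0.6 kcal/mol between the gas phase and the conductor-like model of acetonitrile; the 2-furyl member's shifts by +0.4 kcal/mol; the difference between the two changes by 0.2 kcal/mol, from -2.8 kcal/mol to -3.0 kcal/mol.

From 172 reactions of this class 218 pairs were formed and counted: 0.3 kcal/mol is the median size of a difference's change, 0.3 kcal/mol that of a reaction energy's shift; in eight pairs out of ten the change is 0.7 kcal/mol or less; 157 pairs can be ranked in the gas phase, and in the conductor-like model of acetonitrile the ranking is unchanged in 147, reversed in none and lost, as too close, in 10; this pair was itself counted.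

On a further pair from this class, estimate the difference in the conductor-like model of acetonitrile by the one in the gas phase; eight times out of ten the two lie within 0.7 kcal/mol; the lower member stays the lower in 147 of 157 pairs that can be ranked; in this class one reaction energy alone shifts no more than a difference changes: 0.3 kcal/mol against 0.3 kcal/mol in the median; the 0.7 kcal/mol reflects how the differences scatter, not how accurate the continuum model is.

In this pair the difference changes by 0.2 kcal/mol, within the rule's 0.7 kcal/mol; and the 2-furyl member keeps the lower reaction energy from the gas phase to the conductor-like model of acetonitrile.

How often such an estimate holds was counted on some computed cases of the class; for further cases it may hold less often.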